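Which bonds have to be made and broken in `CC(C)c1cc[n:8][c:3]([N:9]=[N+:1]=[N-:4])c1>>CC(C)c1cc[n:8]2[c:3](c1)[n:9][n:1][n:4]2`, and what happens at N8-N4?

The step drawn here, read from left to right, is an azide-tetrazole ring closure.

The new bond on the product side is N8-N4, and it is the one bond that forms. No bond is broken as drawn. C3-N9, a single bond in the reactant, gains double-bond character in the product.

On the left stands a pyridine ring of six atoms, with N8 as its one nitrogen. N8 is bonded to C3 and to a ring carbon, and it carries no substituent. C3, the ring carbon next to N8, bears the azide group through N9. That group is a chain of three nitrogens, N9, N1 and N4, with a formal plus charge on N1 and a formal minus charge on the terminal N4. An isopropyl group is attached to the ring carbon across from N8.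

On the right stands a fused bicycle in which every atom is formally uncharged. A five-membered tetrazole ring of N8, C3, N9, N1 and N4 shares the atoms N8 and C3 with the six-membered ring. N8 carries three ring bonds there.

All energies are electronic energies in the gas phase; reaction energies are differences between the reactant and the product, each at its lowest located minimum; only the level of the energy changes: the geometries are those of B3LYP-D3(BJ)/def2-SVP. This step's reaction energy reads -2.5 kcal/mol at M06-2X/def2-TZVP and -4.8 kcal/mol at ωB97M-V/def2-TZVP: a shift of -2.3 kcal/mol. Within the class, over 401 counted steps, the median shift is -2.4 kcal/mol, with eight of ten between -2.9 kcal/mol and -2.2 kcal/mol; this step, one of those counted, lies inside that span. For a further step in this class, the class's rule gives its reaction energy at ωB97M-V/def2-TZVP as the one at M06-2X/def2-TZVP less 2.4 kcal/mol, usually to within 0.5 kcal/mol, as far as that span reaches from the median; it is the shift's spread that the margin measures: how near either level comes to the true value is another matter. This step by the rule: -2.5 kcal/mol less 2.4 kcal/mol comes to -4.9 kcal/mol, against -4.8 kcal/mol at ωB97M-V/def2-TZVP, 0.1 kcal/mol away, inside the margin.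

How often such an estimate holds was counted on some computed cases of the class; for further cases it may hold less often.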